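`C=CC[N:6]=[N+:8]=[N-:3].C[C:2](C)=[CH2:9]`

Two methyl groups sit on C2 of the alkene `C[C:2](C)=[CH2:9]`, the molecule usually called isobutene. C9, the other end of its double bond, is a plain methylene end that carries two hydrogens. C2 carries no hydrogen at all. The azide `C=CC[N:6]=[N+:8]=[N-:3]` has its three nitrogens in a row. N6 carries the allyl group, N8 is the middle nitrogen with the formal plus charge, and N3 is the bare terminal nitrogen with the formal minus charge. The allyl group is joined to N6 through a methylene carbon, and its chain ends in a carbon-carbon double bond of its own. That second double bond stands on neither list of reacting atoms: it is drawn in the reactant and again, in the same place, in the product.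

The whole change is one step: `C=CC[N:6]=[N+:8]=[N-:3].C[C:2](C)=[CH2:9]>>C=CC[N:6]1[N:8]=[N:3][C:2](C)(C)[CH2:9]1`. The azide lays its two ends across the alkene's double bond. Two bonds form in that step: N6-C9 forms at the methylene end, and N3-C2 forms at the carbon with the two methyl groups. N6-N8 drops to a single bond, and C9-C2 drops to a single bond. The formal charges on N8 and N3 are gone from the drawing of the product.

The product `C=CC[N:6]1[N:8]=[N:3][C:2](C)(C)[CH2:9]1` is a triazoline, a neutral five-membered ring of three nitrogens and two carbons, with a double bond between N8 and N3. The allyl group stays on N6, now a ring nitrogen. The two methyl groups stay together on C2, now a ring carbon with no hydrogen. C9 is the ring's methylene, with its two hydrogens, lying between N6 and C2.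

A card of this reaction's class is counted over 46 reactions that we have computed ourselves, each with a path that joins its two ends; each is, as drawn, a 1,3-dipolar cycloaddition of an azide to an alkene; all of them are computed here along the path that bonds the substituted carbon of the alkene to the terminal nitrogen of the azide, and pair an azide with a 1,1-disubstituted alkene. Energies are electronic energies at ωB97M-V/def2-TZVP//B3LYP-D3(BJ)/def2-SVP in the gas phase; a barrier counts from the separated molecules. On the card the middle eight tenths of the barriers run from 15.7 kcal/mol to 22.0 kcal/mol, around a median of 19.2 kcal/mol. With each member left out in turn, the median of the others misses its barrier by 2.5 kcal/mol on the mean and comes within two kcal/mol for 33% of them. Made without this reaction, the estimate is 19.2 kcal/mol. The calculation gives a barrier of 21.9 kcal/mol. Among the card's barriers this one lies at the upper edge of the span that holds eight of ten. At 2.7 kcal/mol too low, the estimate's miss is about as large as the card's mean error of 2.5 kcal/mol. At the saddle point, for N6-C9 the card's middle eight tenths run from 2.02 Å to 2.18 Å, the card's estimate is 2.12 Å, the calculated length 2.16 Å; for N3-C2 the card's middle eight tenths run from 2.14 Å to 2.28 Å, the card's estimate is 2.19 Å, the calculated length 2.18 Å. Judged by how far the bond changes have come, the transition state is early.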